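How high is the barrier, and how does the transition state look, when an acyl group passes from a nitrogen to an alkene carbon while a hydrogen passes the other way? The forecaster saw the two structures, the bonds that change, the level and the medium, and it saw no number of the calculation. Partner A is `C=[CH:7]C`, which bears H7 and C7, and partner B is `C[C:5](=O)[N:3](O)O`, which bears N3 and C5. H7 sits on C7, an alkene carbon that also bears a methyl group. C5 is a carbonyl carbon with a methyl group, bonded to N3, and N3 carries two hydroxyl groups. Two bonds form, C5-C7 and N3-H7, and two break, C7-H7 and N3-C5.

The forecaster reasoned that one passage through a four-membered arrangement of C7, H7, N3 and C5 would change all four bonds at once. It expected that passage to be costly because the vinylic hydrogen would be held by a strong bond and would have to travel a bent path to N3. It reasoned that the two hydroxyl groups would make N3-C5 somewhat easier to cleave but would also make N3 a poorer acceptor of hydrogen. From these costs the forecaster guessed a figure for the barrier above the encounter complex. It expected C5-C7 to be long but clearly engaged at the transition state and N3-C5 to be clearly stretched. It reasoned that bond breaking and bond making would be roughly balanced, so the transition state should sit near the middle of the path.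

Now the calculation. Energies are given in electronic energy at ωB97M-V/def2-TZVP//B3LYP-D3(BJ)/def2-SVP in the gas phase, unless something else is named, and a barrier is counted from the complex of the two partners. On this surface, the path runs in one stage. The climb comes out as a 63.9 kcal/mol barrier in electronic energy above the complex of the two partners at ωB97M-V/def2-TZVP//B3LYP-D3(BJ)/def2-SVP in the gas phase. The blind forecast of 50.0 kcal/mol for the barrier in electronic energy above the complex of the two partners at ωB97M-V/def2-TZVP//B3LYP-D3(BJ)/def2-SVP in the gas phase lies 13.9 kcal/mol under the calculated value. Between the two ends stands a reaction energy of -4.3 kcal/mol in electronic energy between the minima at the two ends of the path at ωB97M-V/def2-TZVP//B3LYP-D3(BJ)/def2-SVP in the gas phase.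

The frontier orbitals of the separate molecules come next, with the HOMO of partner A at -7.0 eV at B3LYP-D3(BJ)/def2-SVP and the LUMO of partner B at -0.7 eV at B3LYP-D3(BJ)/def2-SVP. The gap from the HOMO of partner A to the LUMO of partner B at B3LYP-D3(BJ)/def2-SVP, 6.3 eV, is smaller than the gap from the HOMO of partner B to the LUMO of partner A at B3LYP-D3(BJ)/def2-SVP, 7.1 eV.

The geometry of the ring of four atoms is the next question. Along the path the calculation places C5-C7 measuring 1.50 Å at the product end of the path and C5-C7 measuring 1.97 Å at the transition state. The forecast of 2.10 Å for C5-C7 is 0.13 Å longer than the calculated value and counts as a hit. The bond from C5 to nitrogen starts from N3-C5 measuring 1.39 Å at the reactant end of the path and reaches N3-C5 measuring 1.62 Å at the transition state. The forecast of 1.90 Å for N3-C5 is 0.28 Å longer than the calculated value. H7 stands between its two neighbours, with C7-H7 measuring 1.41 Å and N3-H7 measuring 1.29 Å.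

How far each bond has come needs a measure of its own. The bond orders are of Wiberg's kind, in the IAO basis and the charges are IAO charges, at B3LYP-D3(BJ)/def2-SVP. The bond order of C5-C7 at the transition state, 0.47, and that of N3-H7, 0.44, are about the same, and the bond order of C7-H7 at the transition state, 0.37, is smaller than that of N3-C5, 0.74. The atom in transit, H7, carries 0.13 e on H7 at the reactant end of the path and 0.26 e on H7 at the transition state. Its starting carbon, C7, carries -0.10 e on C7 at the reactant end of the path and -0.17 e on C7 at the transition state. For the two new bonds, C5-C7 has made 46% of its change in bond order, and N3-H7 has made 48% of its change in bond order. For the two old bonds, C7-H7 has made 61% of its change in bond order, and N3-C5 has made 36% of its change in bond order. At the transition state, C7-H7 is further along than N3-C5. On average the four forming and breaking bonds stand at 48% of their change in bond order at the transition state. The blind forecast that the transition state would be central holds: the transition state is central.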